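Question: for the loss of carbon monoxide from the ring `C[c:9]1[n:7][nH:8][c:4](=[O:6])[nH:2]1`, how high is the barrier, how long are the two breaking bonds at the saddle point, and which side does the saddle point take after?

The forecaster could see the drawn structures, the bonds that change, and the setting of the calculation. It could see no energy, no length and no bond order. What the drawings show is this. The reactant is a five-membered ring in which the carbonyl carbon C4 sits between the two nitrogens N2 and N8, each of which bears a hydrogen. C9 carries the methyl group and is bonded to N2 and N7. On the product side stand `[C-:4]#[O+:6]` and the open chain `[H]/[N:8]=[N:7]/[C:9](C)=[N:2]/[H]`. C4-N2 breaks and N8-C4 breaks, so C4 leaves the ring with O6, and C4-O6 rises to a triple bond. In the chain, N7-N8 and C9-N2 rise to double bonds, C9-N7 drops to a single bond, and each end nitrogen keeps its hydrogen. The whole reaction reads `C[c:9]1[n:7][nH:8][c:4](=[O:6])[nH:2]1>>[O+:6]#[C-:4].[H]/[N:8]=[N:7]/[C:9](C)=[N:2]/[H]`.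

From these drawings the forecaster reasoned as follows. The forecaster pictured C4 as the carbon of a cyclic urea, with lone pairs from both neighbouring nitrogens shared into the carbonyl group. It reasoned that the ring atoms around C9 would add further delocalisation to the reactant. The forecaster thought that all of this would be destroyed with the two ring bonds, and that the products would recover nothing of equal worth. The forecaster concluded that the barrier should be very high, since two strong amide-type bonds would have to be largely severed before the new multiple bonds could pay anything back. The forecaster assumed that the methyl group would be a spectator. The forecaster inferred that the transition state should take after the products, with both breaking bonds long and the carbonyl group close to a triple bond. It expected the bond to N8 to be the longer of the two at the saddle point, because N8 could more readily begin its double bond to N7.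

The energies at B97-D3/def2-mSVP are electronic energies in the gas phase, each side as the set optimised it, the molecules of a side together as one complex: the energies and the saddle point come from the data set of Grambow, Pattanaik and Green, which checked that the motion of the imaginary mode fits the bonds that change and reports no path followed down from the saddle point. Ours, at B3LYP-D3(BJ)/def2-SVP on the set's geometries, are the bond orders (Wiberg, IAO basis), the IAO charges and any energy named at that level.

The geometry comes first. The optimised ring has C4-N2 measuring 1.41 Å in the reactant and N8-C4 measuring 1.39 Å. At the saddle point the reacting atoms form a ring of five atoms, and the mode that belongs to it shows a single imaginary frequency of 315i cm-1. The bond from the carbonyl carbon to the nitrogen next to C9 appears there as C4-N2 measuring 2.29 Å at the transition state. On that distance, the forecast of 1.95 Å for C4-N2 came out 0.34 Å too short. The other breaking bond is found as N8-C4 measuring 2.09 Å. The forecast of 2.15 Å for N8-C4 came out 0.06 Å too long, which counts as a hit. But the expectation that the bond to N8 would be the longer of the two did not hold.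

Next the bond orders of the same picture. What remains of the two ring bonds is a bond order of 0.22 for C4-N2 and a bond order of 0.33 for N8-C4. The carbonyl group shows a bond order of 2.30 for C4-O6. Within the chain the calculation finds a bond order of 1.75 for C9-N2, a bond order of 1.13 for C9-N7 and a bond order of 1.72 for N7-N8. The charges add one point on the departing carbon: there is C4 with a charge of 0.45 e in the reactant and C4 with a charge of 0.17 e at the transition state. Expressed as shares of the change, C4-N2 has made 80% of its change in bond order, and N8-C4 has made 73% of its change in bond order. On average the two breaking bonds stand at 77% of their change in bond order. As to which side the saddle point takes after: the blind forecast that the transition state would be late holds: this is a late transition state.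

The energies come last. Between the two sides lies a 63.6 kcal/mol reaction energy. The way back has a reverse barrier of 6.6 kcal/mol above the products' complex. The forward climb comes out as a 70.2 kcal/mol barrier above the reactant. For this height, the blind forecast of 70.0 kcal/mol for the barrier came out 0.2 kcal/mol too low, which counts as a hit.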